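How high is the barrier for this step, `C(=O)(c1c2c([n+]([c:2](c1)[Cl:6])[O-])cccc2)OCC.[n-:5]1cccc1>>c1[n:5](ccc1)-[c:2]1[n+](c2ccccc2c(c1)C(=O)OCC)[O-].[Cl-:6]`, and how long are the two changing bonds at the transition state?

The forecaster thought that C2 should be strongly activated by the positively charged ring nitrogen beside it. Now look at the drawing. C2 bears Cl6 on the left, and on the right it bears N5 of the pyrrolide ring. Between the two sides, C2-N5 forms and C2-Cl6 breaks. The step is an attack of an anion on an aromatic carbon that carries a halogen.

Let us go on with the forecaster's reasoning. The forecaster reasoned that the ester group should also take up negative charge, and that the added charge could spread over that group and the ring nitrogen, but it was mistaken about the ester, which is meta to C2 and cannot take up that charge by resonance. Against this, the forecaster expected the negative oxygen next to the reaction site to repel the incoming anion. The forecaster reasoned that the pyrrolide would bond less eagerly than a localized anion, because its charge was delocalized over its ring. The forecaster argued that no desolvation penalty would apply in the gas phase. It also assumed that the two partners would be bound to each other through contacts with ring hydrogens, and that the barrier would count from that stabilized minimum. The forecaster judged that these opposing factors would fix its figure for the barrier.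

For the transition state, the forecaster pictured N5 partly bonded to C2, in an attack that would be substantial but incomplete. It reasoned that C2 would have begun to pyramidalize, and that charge would be building on chlorine. The forecaster expected C2-Cl6 to be stretched at that point, and it expected the departure of Cl6 to come mainly beyond the transition state.

Now to the calculation. The scale is gas-phase electronic energy, from the complex of the two partners. The source of both geometries and energies is a neural network potential, OrbMol v2.

Between the two sides of the step stands a reaction energy of -38.9 kcal/mol, from start to end of the path, the products lying together as one complex. To react, the partners have to clear a 16.5 kcal/mol barrier. The blind guess of 9.0 kcal/mol for the barrier lies 7.5 kcal/mol under the calculated value. The start is one located arrangement of the partners, in one conformer, which need not be the lowest.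

Next, the geometry. Wiberg bond orders and charges come from GFN2-xTB. The new bond comes up here, with C2-N5 of length 1.39 Å at the path's product end. Its counterpart is a C2-N5 distance of 2.04 Å at the transition state, alongside C2-N5 with a bond order of 0.35. The forecast of 1.95 Å for C2-N5 is 0.09 Å shorter than the calculated value.

The breaking bond remains, with C2-Cl6 of length 1.70 Å at the start of the path. Its counterpart is a C2-Cl6 distance of 1.74 Å in the transition structure, alongside C2-Cl6 with a bond order of 0.96. The guess of 1.95 Å for C2-Cl6 is 0.21 Å longer than the calculated value. The potential was trained to match ωB97M-V/def2-TZVPD. To match DFT on steps of this kind, the energy of the saddle point was lowered by three tenths of a kcal/mol.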